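`Fc1co[c:2]([N:4]=[N+:8]=[N-:9])[n:1]1>>Fc1co[c:2]2[n:4][n:8][n:9][n:1]12`

`c1c[n:1][c:2]([N:4]=[N+:8]=[N-:9])o1>>c1c[n:1]2[n:9][n:8][n:4][c:2]2o1`

The two reactions shown share their class: either one, taken from left to right as drawn, is an azide-tetrazole ring closure.

One ring substituent is all that separates the two: the fluoro member has a fluorine atom where the hydrogen member has a hydrogen atom. On the left-hand side of each reaction stands a five-membered ring of one oxygen, N1, C2 and two other carbons, with an azide chain on C2 that runs N4, N8, N9 and ends in a free terminal N9. N8 has a positive and N9 a negative formal charge there. On the right-hand side, that ring shares C2-N1 with a new five-membered ring of C2, N4, N8, N9 and N1, and the formal charges are gone. In both reactions, one bond forms, N1-N9, and no connection between atoms is lost. C2-N4 gains double-bond character and C2-N1 drops to a single bond. On each side, the changed group stands on the ring carbon bonded to N1, next to an atom whose bonds change.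

A reaction energy is, for both members, the difference between the reactant and the product, each at its lowest located minimum, left-hand side subtracted from right-hand side; structures are not part of the comparison: reactants and products are those optimised at B3LYP-D3(BJ)/def2-SVP for both levels; lower means further towards the negative; at 1.0 kcal/mol or less apart, two reaction energies are too close to call; gas phase and electronic energy are common to the four reaction energies.

At B3LYP-D3(BJ)/def2-SVP the reaction energy of the fluoro member is 23.0 kcal/mol and that of the hydrogen member 15.4 kcal/mol; the hydrogen member's reaction energy is the lower of the two, by 7.6 kcal/mol.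

For the reaction energy at B3LYP-D3(BJ)/def2-TZVP the calculation returns 22.6 kcal/mol for the fluoro member and 15.1 kcal/mol for the hydrogen member, so that the hydrogen member lies 7.5 kcal/mol lower.

The difference, the hydrogen member's reaction energy less the fluoro member's, is itself a reaction energy: that of a formal exchange, the hydrogen member's reaction run forwards and the fluoro member's run backwards.

On going from B3LYP-D3(BJ)/def2-SVP to B3LYP-D3(BJ)/def2-TZVP the reaction energy of the fluoro member shifts by -0.4 kcal/mol, the one of the hydrogen member by -0.3 kcal/mol: the difference goes from -7.6 kcal/mol to -7.5 kcal/mol, a change of 0.1 kcal/mol.

For this class the count runs over 447 pairs, which draw on 391 reactions: one reaction energy shifts by 0.1 kcal/mol and a pair's difference by 0.1 kcal/mol (median sizes); in eight pairs out of ten the difference changes by 0.3 kcal/mol at most; for the 162 pairs that can be ranked at B3LYP-D3(BJ)/def2-SVP, the ranking at B3LYP-D3(BJ)/def2-TZVP is the same in 153, reversed in none and too close to call in 9; this pair was itself counted for the class.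

Given a further pair from this class, the difference at B3LYP-D3(BJ)/def2-TZVP can be put equal to the one at B3LYP-D3(BJ)/def2-SVP, a rule that is off by 0.3 kcal/mol or less eight times out of ten; the ranking is kept in 153 of 162 ranked pairs; for a single reaction energy the median shift, 0.1 kcal/mol, is not above the 0.1 kcal/mol by which a difference changes; the counts compare one setting with the other and give no verdict on either level.

In this pair the difference changes by 0.1 kcal/mol, within the rule's 0.3 kcal/mol; at B3LYP-D3(BJ)/def2-SVP as at B3LYP-D3(BJ)/def2-TZVP, the lower reaction energy belongs to the hydrogen member.

How often such an estimate holds was counted on some computed cases of the class; for further cases it may hold less often.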